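`C[c:3]1nc[cH:8][n:6][n:1]1.CS[C:2]#[CH:4]`

A methyl group sits on C3 of the triazine `C[c:3]1nc[cH:8][n:6][n:1]1`, and C3 is bonded to N1 and to the unlabelled ring nitrogen. C8 of the same ring carries a hydrogen and is bonded to N6, the ring neighbour of N1. In the alkyne `CS[C:2]#[CH:4]`, C2 carries a methylthio group and C4 carries a hydrogen.

What do these two molecules give? Drawn in full, the step is `C[c:3]1nc[cH:8][n:6][n:1]1.CS[C:2]#[CH:4]>>CS[c:2]1[cH:8]cn[c:3](C)[cH:4]1.[N:6]#[N:1]`.

The step drawn here, read from left to right, is a Diels-Alder reaction of a triazine or pyridazine with an alkyne in which dinitrogen leaves in the same kinetic step.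

From the saddle point the path followed at this level leads down to the aromatic ring and dinitrogen and passes the bicyclic adduct's geometry without stopping at a minimum.

Which bonds change? C3-C4 forms and C8-C2 forms, and these two new bonds tie the carbons of the alkyne into the ring. C3-N1 breaks and N6-C8 breaks, which cuts N1 and N6 out of the ring as the dinitrogen `N#N`.

What is new in the six-membered product? The ring of `CS[c:2]1[cH:8]cn[c:3](C)[cH:4]1` is a pyridine with one nitrogen, and the triple bond C4-C2 of the alkyne is now one of its ring bonds. In this ring C2 bears the methylthio group, C3 the methyl group, and C4 and C8 a hydrogen each.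

The class here is one where two molecules meet at the saddle point; the barriers stand above the separated molecules, and B3LYP-D3(BJ)/def2-SVP, gas phase, supplied energies, geometries and harmonic frequencies.

Zero-point energy is what a molecule's vibrations keep at absolute zero; a barrier takes in its change from starting point to saddle point.

The electronic barrier of this step, 18.8 kcal/mol, becomes 19.7 kcal/mol with zero-point energy: the correction amounts to +0.9 kcal/mol.

Four in five of 296 counted steps of the class show a correction from +0.5 kcal/mol to +1.1 kcal/mol, median +0.8 kcal/mol; this step's correction lies inside that range.

Add 0.8 kcal/mol to a further step's electronic barrier to estimate its barrier with zero-point energy; of the class's counted steps at least four in five lay within the margin, 0.3 kcal/mol.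

Checked on this step itself: 19.6 kcal/mol from the rule, 19.7 kcal/mol from the calculation, a distance of 0.1 kcal/mol, inside the margin.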